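`CN(C)/[CH:1]=[CH:3]/[O:2][CH2:8]/[CH:9]=[CH:4]/C`

Let us put the bonds on the board. C1-C4 forms, and O2-C8 breaks. Around them the drawn structures shift as well: C3-O2 rises to a double bond, C8-C9 rises to a double bond, C1-C3 drops to a single bond, and C9-C4 drops to a single bond. We start with `CN(C)/[CH:1]=[CH:3]/[O:2][CH2:8]/[CH:9]=[CH:4]/C` and we end with `CN(C)[C@H:1]([C@@H:4](C)[CH:9]=[CH2:8])[CH:3]=[O:2]`. Reading the labels round, we go C1, C3, O2, C8, C9, C4 and back to C1, and the reacting atoms form a ring of six atoms at the transition state, a chair. The dimethylamino group sits on C1 and a methyl group sits on C4, and these are the two carbons that become joined, each a stereocentre in the aldehyde. There is one molecule here, and nothing has to come in from outside.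

Now, what do we mean when we say "the barrier" of this step? How high is the saddle point, and counted from where? Does the number stay put when we keep the geometries and change the level? We need a convention on the board, and we write it down once: the level is ωB97M-V/def2-TZVP//B3LYP-D3(BJ)/def2-SVP in the gas phase and the energies are given in electronic energy, unless something else is named; a barrier is counted from the reactant at its lowest located minimum. With that fixed, the calculation gives a 29.2 kcal/mol barrier in electronic energy above the reactant at its lowest located minimum at ωB97M-V/def2-TZVP//B3LYP-D3(BJ)/def2-SVP in the gas phase.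

What about the starting point of the count? The path that runs back from the saddle point ends in a minimum of its own, and from that point we find a 29.0 kcal/mol barrier in electronic energy above the minimum at the reactant end of the path at ωB97M-V/def2-TZVP//B3LYP-D3(BJ)/def2-SVP in the gas phase.

Next we turn to the level, with the structures left untouched. Side by side, with the saddle point and the minima on both sides kept as optimised at B3LYP-D3(BJ)/def2-SVP, the barrier in electronic energy above the reactant at its lowest located minimum in the gas phase comes to 21.1 kcal/mol at B3LYP-D3(BJ)/def2-SVP, 19.7 kcal/mol at B3LYP-D3(BJ)/6-31G(d), 24.9 kcal/mol at PBE0-D3(BJ)/def2-SVP, 28.2 kcal/mol at ωB97X-D/def2-TZVP and 29.2 kcal/mol at ωB97M-V/def2-TZVP. We can also write each entry as a shift against the geometry's own level. For the other double-zeta basis, set against B3LYP-D3(BJ)/def2-SVP, B3LYP-D3(BJ)/6-31G(d)//B3LYP-D3(BJ)/def2-SVP lowers the barrier, counted from the reactant at its lowest located minimum, by 1.4 kcal/mol, both in electronic energy in the gas phase. With the other hybrid functional, set against B3LYP-D3(BJ)/def2-SVP, PBE0-D3(BJ)/def2-SVP//B3LYP-D3(BJ)/def2-SVP raises the barrier, counted from the reactant at its lowest located minimum, by 3.7 kcal/mol, both in electronic energy in the gas phase. And for the range-separated functional, set against B3LYP-D3(BJ)/def2-SVP, ωB97X-D/def2-TZVP//B3LYP-D3(BJ)/def2-SVP raises the barrier, counted from the reactant at its lowest located minimum, by 7.0 kcal/mol, both in electronic energy in the gas phase.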